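In `COC(=O)C[C:8]#[N+:6][S-:2].CS/[CH:7]=[CH:5]/C>>COC(=O)C[C:8]1=[N:6][S:2][C@@H:5](C)[C@@H:7]1SC`, two bonds have to be made: C8-C7 forms and S2-C5 forms. Two others stay in place with a changed order: C8-N6 drops to a double bond and C7-C5 drops to a single bond. The step drawn here, read from left to right, is a 1,3-dipolar cycloaddition of a nitrile sulfide to an alkene.

The nitrile sulfide `COC(=O)C[C:8]#[N+:6][S-:2]` carries three of the reacting atoms in a row: C8 is triply bonded to N6, and N6 is singly bonded to S2. As drawn, N6 bears a formal positive charge and S2 a formal negative charge. S2 is terminal and has no substituent. C8 has one other neighbour, a methylene carbon, and that methylene carbon carries a methyl ester group.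

The alkene `C/[CH:5]=[CH:7]/SC` supplies the other two reacting atoms, C7 and C5, joined by a double bond with its two substituents drawn trans. C7 bears one hydrogen and a methylsulfanyl group, attached through its sulfur atom. C5 bears one hydrogen and a methyl group. The drawing fixes the pairing of the ends: C8, the carbon end of the nitrile sulfide, meets C7, the sulfur-bearing carbon of the alkene, while S2, the sulfur end, meets C5, the methyl-bearing carbon.

The product `COC(=O)C[C:8]1=[N:6][S:2][C@@H:5](C)[C@@H:7]1SC` contains a new five-membered ring made up of C8, N6, S2, C5 and C7, and it carries no formal charge. In that ring, C8 keeps the methylene carbon with its ester and is double-bonded to N6, and S2 links N6 to C5. C5 and C7 are drawn as defined stereocentres, C5 bearing the methyl group and C7 the methylsulfanyl group.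

Counted from the separated molecules; in this class two molecules meet at the saddle point; all at B3LYP-D3(BJ)/def2-SVP, geometries and harmonic frequencies too, as ideal gases at 298.15 K and 1 atm each. Added here are the changes in zero-point energy and thermal enthalpy and the entropy term, which is minus the temperature times the change in entropy. A correction of +14.8 kcal/mol leads from 2.4 kcal/mol in electronic energy to 17.2 kcal/mol in free energy. The entropy term alone comes to +14.3 kcal/mol: at the saddle point two molecules move as one unit, and free motion has turned into vibration. Four in five of 491 counted reactions of the class show a correction from +12.2 kcal/mol to +14.8 kcal/mol, median +13.3 kcal/mol; here it lies at the upper end of that range. Adding 13.3 kcal/mol to the electronic barrier of each of these reactions gave the one in free energy to within 1.5 kcal/mol in at least four cases in five: the margin to keep. For this reaction the sum is 15.7 kcal/mol, the computed barrier 17.2 kcal/mol: a gap of 1.5 kcal/mol, inside the margin.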